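`CN1[CH2:8][CH:9]=[C:6](c2ccccc2F)[CH2:7]1`

H8-H7 is the bond to be made, and H8-C8 and C7-H7 are the bonds to be broken, in `CN1[CH2:8][CH:9]=[C:6](c2ccccc2F)[CH2:7]1>>Cn1[cH:8][cH:9][c:6](-c2ccccc2F)[cH:7]1.[H][H]`. As drawn, from left to right, this step is a loss of dihydrogen from a five-membered ring (a 1,4-elimination across the ring). The reactant `CN1[CH2:8][CH:9]=[C:6](c2ccccc2F)[CH2:7]1` is a five-membered ring of one nitrogen and four carbons, running from the ring nitrogen through C8, C9 and C6 to C7, which closes back onto the nitrogen. The ring nitrogen carries a methyl group and is bonded to C8 and to C7. C8 and C7 are methylene carbons, each with two hydrogens: H8 is one of the pair on C8, and H7 is one of the pair on C7. The ring's one double bond is C9-C6. C9 bears one hydrogen. C6 bears no hydrogen; its substituent is a phenyl ring with a fluorine on the ortho carbon, next to the ring carbon bonded to C6. The two carbons that give up hydrogen are therefore both attached to the ring nitrogen, and C9 and C6 lie between them along the other side of the ring. H8 departs from C8 and H7 departs from C7, and H8-H7 forms to give the separate molecule `[H][H]`. C8-C9 rises to a double bond, C6-C7 rises to a double bond, and C9-C6 drops to a single bond. The product `Cn1[cH:8][cH:9][c:6](-c2ccccc2F)[cH:7]1` is a pyrrole ring with these two new double bonds, in which C8 and C7 now bear one hydrogen each. The methyl group and the fluorophenyl ring take part in none of the bond changes. Counted from the reactant at its lowest located minimum; in this class one molecule passes through the saddle point; all at B3LYP-D3(BJ)/def2-SVP in the gas phase, the geometries and harmonic frequencies too. Zero-point energy is what a molecule's vibrations keep at absolute zero; a barrier takes in its change from starting point to saddle point. A correction of -4.6 kcal/mol leads from 45.8 kcal/mol in electronic energy to 41.2 kcal/mol with zero-point energy. In the 159 reactions counted for this class the median correction is -4.6 kcal/mol, four in five from -5.1 kcal/mol to -4.5 kcal/mol. A margin of 0.5 kcal/mol around the electronic barrier less 4.6 kcal/mol took in at least four in five of these reactions: keep it for a further reaction. For this reaction the median correction gives 41.2 kcal/mol, the computed barrier 41.2 kcal/mol: a gap of 0.0 kcal/mol, inside the margin.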